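The bonds to be accounted for stand in the reaction as drawn: `C[N+:6](=[CH2:1])[C-:3](C#N)[C:4](C1CC1)=[O:7]>>C[N:6]1[CH2:1][O:7][C:4](C2CC2)=[C:3]1C#N`. C1-O7 forms, and it is the one new bond in the drawing. N6-C1 drops to a single bond, C4-O7 drops to a single bond, and C3-C4 rises to a double bond. The drawn product holds a five-membered ring. The cyano group stays on C3 and the cyclopropyl group stays on C4 on each side of the arrow. As drawn, from left to right, this step is a ring closure of an acyl azomethine ylide to a 4-oxazoline.

What has to be known now? How high does the saddle point between these two structures stand, and in which kind of energy is that height counted? A sceptic wants the terms settled before accepting any value. Does the answer move when the bare electronic energy gives way to a thermal quantity? Does the handling of the low modes move it? Does the standard state?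

The terms come first: unless something else is named, an energy here is an electronic energy at ωB97M-V/def2-TZVP on geometries from B3LYP-D3(BJ)/def2-SVP in the gas phase, and a barrier is counted from the reactant at its lowest located minimum. The step faces a barrier of 7.9 kcal/mol in electronic energy above the reactant at its lowest located minimum at ωB97M-V/def2-TZVP//B3LYP-D3(BJ)/def2-SVP in the gas phase.

Zero-point energy is the vibrational energy that a molecule retains even at absolute zero. What does that term do here? With it included, the step has a barrier of 7.7 kcal/mol in electronic energy with zero-point energy above the reactant at its lowest located minimum at ωB97M-V/def2-TZVP//B3LYP-D3(BJ)/def2-SVP in the gas phase. And the enthalpy? The calculation arrives at a barrier of 7.3 kcal/mol in enthalpy above the reactant at its lowest located minimum at ωB97M-V/def2-TZVP//B3LYP-D3(BJ)/def2-SVP in the gas phase.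

Free energy is the next question, and the harmonic treatment comes up for inspection before any other. The saddle point carries a barrier of 8.3 kcal/mol in free energy (harmonic, 1 atm) above the reactant at its lowest located minimum at ωB97M-V/def2-TZVP//B3LYP-D3(BJ)/def2-SVP in the gas phase. What of the low modes? Their treatment brings a barrier of 8.0 kcal/mol in free energy (low modes after Grimme, 1 atm) above the reactant at its lowest located minimum at ωB97M-V/def2-TZVP//B3LYP-D3(BJ)/def2-SVP in the gas phase. The standard state is still open. With that choice changed as well, the step has a barrier of 8.0 kcal/mol in free energy (low modes after Grimme, 1 M) above the reactant at its lowest located minimum at ωB97M-V/def2-TZVP//B3LYP-D3(BJ)/def2-SVP in the gas phase. Going from electronic energy to free energy (low modes after Grimme, 1 M) at B3LYP-D3(BJ)/def2-SVP in the gas phase moves the barrier, counted from the reactant at its lowest located minimum, by 0.1 kcal/mol, which counts as about the same.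

Where does the step lead? The step has a -1.5 kcal/mol reaction energy in electronic energy between the minima at the two ends of the path at B3LYP-D3(BJ)/def2-SVP in the gas phase. Its path also shows a -7.9 kcal/mol reaction energy in electronic energy between the minima at the two ends of the path at ωB97M-V/def2-TZVP//B3LYP-D3(BJ)/def2-SVP in the gas phase.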